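Start with what the forecaster could see, and what not. It had the two drawn molecules, the product, the list of bonds that change, and the question. It had no energy, no length and no bond order from any calculation. You are in the same position for the next few minutes, so look at the drawings with me.

To fix the names, partner A is `C=[C:8](C)[C:3](=O)O`, which bears C3 and C8, and partner B is `[CH2:2]=[C:4]=N`, which bears C2 and C4. The labelled reaction is `N=[C:4]=[CH2:2].C=[C:8](C)[C:3](=O)O>>[H]/N=[C:4](/[CH2:2][C:3](=O)O)[C:8](=C)C`. What has to happen? C3 is the carbon of the carboxyl group, and in the starting acid it is joined to C8, the alkene carbon that also carries the methyl group. In the product the carboxyl group hangs on C2, the methylene end of the cumulene. C2-C3 forms, C4-C8 forms, and C3-C8 breaks. The four reacting atoms C2, C4, C8 and C3 close a ring of four atoms at the transition state.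

How did the forecaster reason from there? The forecaster pictured a group transfer in which all the changes run around this one small ring. It reasoned that the carbon on the move would have to bridge two carbons at once. On that ground it expected a barrier above what a cycloaddition of the cumulene would cost. The forecaster thought that the oxygen atoms on the migrating carbon would ease the bridging position somewhat. It also argued that the middle carbon of the cumulene should welcome the attack of C8, and that this would take something off the cost. The forecaster assumed that energy would be released overall, so the saddle point should not lie close to the product. It expected the breaking bond to be clearly stretched, and it expected the new bond to the carboxyl carbon to be somewhat longer still. With making and breaking pictured as equally advanced, the forecaster judged that the transition state would be central.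

Now to the optimised saddle point, bond by bond. Where does the carboxyl carbon stand relative to its new neighbour? The structure has a C2-C3 distance of 1.60 Å at the transition state, against a C2-C3 distance of 1.51 Å at the product end of the path. On this distance, the blind forecast of 2.15 Å for C2-C3 at the transition state came out 0.55 Å too long.

And the bond that the carboxyl carbon gives up? It starts with a C3-C8 distance of 1.50 Å at the reactant end of the path, and the saddle point shows a C3-C8 distance of 1.72 Å at the transition state. The forecast of 1.98 Å for C3-C8 came out 0.26 Å too long.

The remaining corner of the ring is the contact between C4 and C8. Here C4-C8 at the transition state, 2.17 Å, is longer than C2-C3, 1.60 Å.

Lengths are one measure; how far has each bond come in electronic terms? A word on conventions: the charges are IAO charges and the bond orders are of Wiberg's kind, in the IAO basis, at B3LYP-D3(BJ)/def2-SVP. Counted that way, C2-C3 has made 84% of its change in bond order at the transition state, while C4-C8 has made 24% of its change in bond order. For the old bond, C3-C8 has made 30% of its change in bond order. The forecaster had pictured making and breaking as equally advanced, but the making of C2-C3 is well ahead of the breaking of C3-C8. As a mean, on average the three forming and breaking bonds stand at 46% of their change in bond order. As to where the saddle point lies on the path, the blind forecast that the transition state would be central holds: the saddle point is central.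

What does it cost to get there? You need the convention for the energies: the level is M06-2X/def2-TZVP//B3LYP-D3(BJ)/def2-SVP in the gas phase and the energies are given in electronic energy, unless something else is named; a barrier is counted from the separated molecules. Bending the two molecules into their shapes at the saddle point is priced separately, and the electronic distortion energy of partner A at B3LYP-D3(BJ)/def2-SVP in the gas phase, 51.7 kcal/mol, is larger than that of partner B, 29.3 kcal/mol. Against that stands an electronic interaction energy of -16.7 kcal/mol between the two distorted partners at the transition state at B3LYP-D3(BJ)/def2-SVP in the gas phase. On the geometry's own level the climb comes out as a barrier of 64.4 kcal/mol in electronic energy above the separated molecules at B3LYP-D3(BJ)/def2-SVP in the gas phase. The refined single point yields a barrier of 66.2 kcal/mol in electronic energy above the separated molecules at M06-2X/def2-TZVP//B3LYP-D3(BJ)/def2-SVP in the gas phase. For the height of the climb, the blind forecast of 48.0 kcal/mol for the barrier in electronic energy above the separated molecules at M06-2X/def2-TZVP//B3LYP-D3(BJ)/def2-SVP in the gas phase came out 18.2 kcal/mol too low.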